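The forecaster reasoned that the molecule on the left of the drawing would be a very reactive dipole. The drawing is `CC/[CH:6]=[N+:7](/C)[CH2-:4].C[C:3](CO)=[CH2:5]>>CC[C@H:6]1[N:7](C)[CH2:4][C@:3](C)(CO)[CH2:5]1`. The step drawn here, read from left to right, is a 1,3-dipolar cycloaddition of an azomethine ylide to an alkene. Partner A is `[CH2-:4]/[N+:7](C)=[CH:6]\CC`, which bears C4, C6 and N7, and partner B is `[CH2:5]=[C:3](C)CO`, which bears C3 and C5.

What can be read off the structures alone? C4 is a bare methylene end, C6 carries an ethyl group, N7 carries a methyl group, and C3 carries a methyl and a hydroxymethyl group. C5 is the terminal methylene of the double bond. Two bonds form, C6-C5 and C4-C3, and a five-membered ring closes.

What has to be known about the moment of passage? The forecaster reasoned that a ylide with no stabilising group on either end should lie high in energy. It expected an early transition state from so reactive a dipole.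

Then there is the question of how the two new bonds would share the work. The forecaster reasoned that C3 would become a quaternary centre and that the approach of C4 would lag. It expected a long C4-C3 distance. It also expected a shorter C6-C5 distance, since C5 would be a plain methylene.

And the height of the pass? The forecaster argued that the electronic cost of bringing the two partners together should be small. It expected the loss of freedom in the association to add a large entropic penalty. Those two should give a moderate barrier.

Each of these claims can now be tested, beginning with the distances, which need no convention on energy. What does the terminal carbon show? The new bond in the product comes to a C6-C5 distance of 1.55 Å at the product end of the path, and the optimised transition state has a C6-C5 distance of 2.47 Å at the transition state. The forecast of 2.18 Å for C6-C5 turned out 0.29 Å too short.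

What about the substituted carbon? The product has a C4-C3 distance of 1.56 Å at the product end of the path, and the same optimised structure has a C4-C3 distance of 2.51 Å at the transition state. The forecast of 2.35 Å for C4-C3 turned out 0.16 Å too short.

How do the two distances stand against each other? C4-C3 at the transition state, 2.51 Å, is longer than C6-C5, 2.47 Å.

A distance alone cannot say how much bond exists, so a second measure is needed. Bond orders are Wiberg bond orders in the IAO basis and charges are IAO charges, at B3LYP-D3(BJ)/def2-SVP. The transition state has a bond order of 0.25 for C6-C5 at the transition state and a bond order of 0.23 for C4-C3. C6-C5 has covered 24% of the way to its product bond order, and C4-C3 has covered 22% of the way to its product bond order. On average the two forming bonds stand at 23% of their change in bond order. The blind forecast that the transition state would be early holds: this is an early transition state.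

Is one of the new bonds ahead of its partner? C6-C5 and C4-C3 are about equally far along at the transition state, with a synchronicity of 0.97 at the transition state. Does the path pause anywhere on the way? The path runs in one stage, and along the path C6-C5 and C4-C3 change together.

What of the bonds inside the two molecules? The transition state has a bond order of 1.63 for C5-C3 at the transition state, along with a bond order of 1.32 for C6-N7 and a bond order of 1.32 for C4-N7.

Has any charge moved between the molecules by this point? Partner A has given up 0.14 e of charge at the transition state, and partner B has taken up 0.14 e of charge at the transition state. The methylene end of the ylide shows it too, with -0.41 e on C4 at the reactant end of the path and -0.32 e on C4 at the transition state.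

What remains is the energy, and a number for it means nothing until its terms are fixed. The level is ωB97M-V/def2-TZVP//B3LYP-D3(BJ)/def2-SVP in the gas phase, the energies are given in free energy (low modes after Grimme, 1 atm) and a barrier is counted from the separated molecules, unless something else is named. Across the whole step the calculation returns a reaction energy that comes to -50.8 kcal/mol between the separate, relaxed molecules of the two sides, in free energy (low modes after Grimme, 1 atm) at ωB97M-V/def2-TZVP//B3LYP-D3(BJ)/def2-SVP in the gas phase. For the climb itself it gives an 18.0 kcal/mol barrier above the separated molecules, in free energy (low modes after Grimme, 1 atm) at ωB97M-V/def2-TZVP//B3LYP-D3(BJ)/def2-SVP in the gas phase. The blind forecast of 15.0 kcal/mol for the barrier in free energy (low modes after Grimme, 1 atm) above the separated molecules at ωB97M-V/def2-TZVP//B3LYP-D3(BJ)/def2-SVP in the gas phase turned out 3.0 kcal/mol too low.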